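`CC(C)[N:9]=[N+:3]=[N-:6].CCS(=O)(=O)[C:1]#[N:2]`

Two groups sit at the reacting atoms of this step, an isopropyl group on N9 and an ethylsulfonyl group on C1, as the drawing shows: `CC(C)[N:9]=[N+:3]=[N-:6].CCS(=O)(=O)[C:1]#[N:2]>>CCS(=O)(=O)[c:1]1[n:9](C(C)C)[n:3][n:6][n:2]1`. As drawn, from left to right, this step is a 1,3-dipolar cycloaddition of an organic azide to a cyano group. The left side holds two molecules. The azide `CC(C)[N:9]=[N+:3]=[N-:6]` is a chain of three nitrogens, N9, N3 and N6, joined by two double bonds, with a formal plus charge on the middle atom N3 and a formal minus charge on the end atom N6. Its partner `CCS(=O)(=O)[C:1]#[N:2]` has a cyano group, C1 triple-bonded to N2, with the sulfur of the ethylsulfonyl group attached at C1. N2 is the bare end of that group, as N6 is the bare end of the azide. The right side holds one molecule, `CCS(=O)(=O)[c:1]1[n:2][n:6][n:3][n:9]1C(C)C`, a tetrazole: a five-membered ring of one carbon and four nitrogens. Two bonds are new: N9-C1, and N6-N2 between the two bare ends. No old link is cut outright: C1-N2 is a ring bond on the right where it was a triple bond on the left, and N3-N6 and N3-N9 are ring bonds where they were double bonds. The formal charges of the azide are absent from the product. The isopropyl and ethylsulfonyl groups now stand on neighbouring ring atoms, N9 and C1. The geometries, the harmonic frequencies and the energies all come from one level, B3LYP-D3(BJ)/def2-SVP in the gas phase; for both reaction energies the reactant side's energy is taken off the product side's: a difference between the separate, relaxed molecules of the two sides; in this class two molecules become one. The electronic reaction energy of this step, -45.3 kcal/mol, becomes -40.9 kcal/mol with zero-point energy: the correction amounts to +4.4 kcal/mol. Every vibration keeps some energy even at absolute zero, its zero-point energy, and the correction is the change of that energy; where two molecules join, part of their translation and rotation turns into new vibrations, which add to the product side's zero-point energy. Whatever the class, over 30,156 computed steps in which two molecules become one, the largest with 28 non-hydrogen atoms, the median of the corrections is +4.5 kcal/mol and four in five fall between +3.4 kcal/mol and +5.6 kcal/mol; a step of an unknown class can go by the rule by the count of molecules: add 4.5 kcal/mol to its electronic reaction energy, with a margin of 1.1 kcal/mol. That count is mostly of cycloadditions, though, and a whole class of any kind can lie outside its margin. Narrowed to this class (31 counted steps) the median correction is +4.0 kcal/mol and four in five fall between +3.8 kcal/mol and +4.3 kcal/mol; the step told here stands over that range. With the class known, add 4.0 kcal/mol to a further step's electronic reaction energy to get the one with zero-point energy, with a margin of 0.3 kcal/mol, that range's farthest reach from its median, which covers at least four in five of the counted steps; the margins told here describe the correction's spread, not the reaction energy's accuracy. This step by the count of molecules: -40.8 kcal/mol, against -40.9 kcal/mol from the calculation, a gap of 0.1 kcal/mol, inside the count's margin of 1.1 kcal/mol. The class's rule, worked likewise: -45.3 kcal/mol plus 4.0 kcal/mol gives -41.3 kcal/mol, and that lies 0.4 kcal/mol from the computed -40.9 kcal/mol, outside the class's margin of 0.3 kcal/mol; here the rule by the count of molecules comes nearer.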